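`CC(=O)OCC/[C:1]([CH2:6]COC(C)=O)=[O+:9]/[O-:4]>>CC(=O)OCC/[C:1](=[CH:6]/COC(C)=O)[O:9][OH:4]`

`c1coc(C/[C:1](=[O+:9]/[O-:4])[CH2:6]c2ncco2)n1>>c1coc(C/[C:1]([O:9][OH:4])=[CH:6]/c2ncco2)n1`

Read from left to right, both reactions drawn here are of one class: each is a 1,4-shift of a hydrogen from the syn alkyl group of a carbonyl oxide to its end oxygen.

The change between the two structures is the group on C6 and its twin on the other arm of C1: the acetoxymethyl member carries an acetoxymethyl group in each place, the oxazol-2-yl member an oxazol-2-yl ring. The acetoxymethyl group is a methylene bonded to the oxygen of an acetate ester. The oxazol-2-yl group is a five-membered ring of three carbons, one nitrogen and one oxygen, attached through the carbon between the nitrogen and the oxygen. Each reactant is a carbonyl oxide: C1 is double-bonded to O9, which bears a formal positive charge, and O9 is bonded to the terminal O4, which bears a formal negative charge. C1 also holds two identical arms, each a methylene carrying the member's group; C6 is the methylene of one arm, and H6 is one of its two hydrogens. In both reactions H6-O4 forms and H6-C6 breaks. C6-C1 rises to a double bond, and C1-O9 drops to a single bond. The varied group stands directly on C6, the atom that loses H6, and next to C1; its twin stands on the methylene of the other arm, which keeps both its hydrogens. Each product is a neutral vinyl hydroperoxide: the hydroperoxide group on C1 runs through O9 and O4 to H6, C1 and C6 are the alkene carbons, C6 keeps the varied group and one hydrogen, and C1 keeps the other arm.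

The level and the medium stay the same throughout: B3LYP-D3(BJ)/def2-SVP, in the gas phase; which barrier is the lower is said only for gaps over 1.0 kcal/mol; each structure is optimised at B3LYP-D3(BJ)/def2-SVP, and the harmonic frequencies are computed on it at the same level; either member's barrier starts from the reactant at its lowest located minimum; a zero-point-corrected energy holds the electronic energy and the zero-point energy of the harmonic vibrations. For the acetoxymethyl member the barrier in electronic energy is 17.3 kcal/mol, for the oxazol-2-yl member it is 20.1 kcal/mol; the acetoxymethyl member's is the lower by 2.8 kcal/mol. The acetoxymethyl member comes to a barrier of 14.4 kcal/mol in the zero-point-corrected energy, the oxazol-2-yl member to one of 17.5 kcal/mol: the two lie 3.1 kcal/mol apart, and the acetoxymethyl member has the lower barrier. Going from electronic energy to the zero-point-corrected energy, the barrier of the acetoxymethyl member moves by -2.9 kcal/mol, that of the oxazol-2-yl member by -2.6 kcal/mol; the gap, the oxazol-2-yl member's barrier less the acetoxymethyl member's, goes from +2.8 kcal/mol to +3.1 kcal/mol: a move of 0.3 kcal/mol. With 82 pairs of 38 reactions of this class counted, the sizes of the moves have these medians: 2.7 kcal/mol for a barrier, 0.2 kcal/mol for a gap; for eight of ten gaps the move is 0.4 kcal/mol or less; 54 of the pairs have a gap that is called in electronic energy: in the zero-point-corrected energy the order is kept in 52 of these, turned round in none and too close to call in 2; this pair is one of those counted. Turning to a further pair of the class, the gap in electronic energy carries over to the zero-point-corrected energy as it is, within 0.4 kcal/mol in eight cases of ten; a single barrier is another matter: its median move, 2.7 kcal/mol, is at least twice the gap's, 0.2 kcal/mol; none of these numbers says how accurate the harmonic treatment is. Here the gap moves by 0.3 kcal/mol and so lies within the 0.4 kcal/mol that eight of ten keep; and the order stands: the lower barrier is the acetoxymethyl member's in electronic energy and in the zero-point-corrected energy.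

How often such an estimate holds was counted on some computed cases of the class; for further cases it may hold less often.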